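Start at the reactant end of the path, where no bond has begun to change and everything is still one intact ring: `C[n:6]1[n:2][n:7][c:1](-c2ccc(Br)cc2)[n:3]1>>C[N-:6][N+:3]#[C:1]c1ccc(Br)cc1.[N:2]#[N:7]`. On the left stands a tetrazole, a five-membered ring of four nitrogens and one carbon. On the right stand two molecules, a nitrile imine and dinitrogen. The step drawn here, read from left to right, is a loss of dinitrogen from a 2,5-disubstituted tetrazole to a nitrile imine.

Now walk round the ring with the labels. C1 is the one ring carbon, and it carries the para-bromophenyl group. Going one way from C1 comes N7, then N2, then N6, which carries the methyl group. Going on from N6 comes N3, and N3 is bonded back to C1. So N2, N7 and N3 bear no substituent at all, while the two substituted ring atoms, C1 and N6, are separated on one side by N3 alone and on the other by the pair N7 and N2.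

Two bonds break in this step: C1-N7 and N6-N2. Both are ring bonds, and they lie on either side of the pair N7 and N2, so that pair leaves the ring as one unit. No new bond appears between atoms that were apart in the reactant. N2 and N7 stay bonded to each other, and N2-N7 is drawn as a triple bond in the dinitrogen. The other three ring atoms stay as a chain, with N6 still bonded to N3 and N3 still bonded to C1. C1-N3 is drawn as a triple bond in the nitrile imine, with the para-bromophenyl group still on C1 at one end of the chain. At the other end N6 keeps its methyl group and, in the drawn product, carries the formal negative charge, while the formal positive charge stands on N3. The reactant as drawn has no formal charges. The bromine is para on the phenyl ring, and neither it nor the methyl carbon is among the atoms whose bonds change.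

How far have the two breaking bonds come at the saddle point, and where does that place this step among its kind?

Energies are electronic, at B3LYP-D3(BJ)/def2-SVP in the gas phase, counted from the minimum at the reactant end of the path; how far a bond has come means the share made of its change in Wiberg bond order between the path's two ends. This step's barrier is 44.4 kcal/mol and its reaction energy +25.6 kcal/mol. The saddle point in numbers: C1-N7 1.83 Å (bond order 0.50) and N6-N2 2.16 Å (bond order 0.33). There the two breaking bonds have come 69% of their way on the mean; in its class, 256 steps computed alike, the median is 68% and eight of ten lie between 67% and 70%: this step lies at the upper edge of that span, within a point of its end. Of these steps the half with a reaction energy of +19.1 kcal/mol or under has its saddle points at a median of 68%, the other half at 68%: within a point of each other: in this class the two halves do not part; this step is of the more uphill half. Three classes, computed alike and ordered by their median reaction energies, each with that median and, behind it, the median of how far the bonds have come at its saddle points: 66 steps of the kind a 1,5-electrocyclisation of a C-vinyl nitrile ylide: -42.9 kcal/mol, 25%; 97 steps of the kind a ring closure of an N-acyl nitrile imine to a 1,3,4-oxadiazole: -31.8 kcal/mol, 16%; this step's own class, 256 steps: +19.1 kcal/mol, 68%. A next step of this step's class has 2 points to allow for around the class's median: eight of ten or more of its steps keep within that. At the more reliable ωB97M-V/def2-TZVP the median reaction energy for the 1,5-electrocyclisation of a C-vinyl nitrile ylide would be about -51 kcal/mol in place of -42.9 kcal/mol. At ωB97M-V/def2-TZVP the median reaction energy for the ring closure of an N-acyl nitrile imine to a 1,3,4-oxadiazole would be about -41 kcal/mol in place of -31.8 kcal/mol.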